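`C/[N:3]=[N+:5](\C)[N-:2]C.C[Se][CH:1]=[CH2:9]>>C[Se][C@H:1]1[N:2](C)[N:5](C)[N:3](C)[CH2:9]1`

`C/[N:3]=[N+:5](\C)[N-:2]C.N#CC[CH:1]=[CH2:9]>>C[N:3]1[N:5](C)[N:2](C)[C@H:1](CC#N)[CH2:9]1`

Taken from left to right as drawn, the one reaction is a 1,3-dipolar cycloaddition of an azimine to an alkene and so is the other.

The single change between the two drawings is on C1: the methylseleno member has a methylseleno group there, and the cyanomethyl member has a cyanomethyl group. On the left-hand side of each reaction stand two molecules. One is the azimine, an open chain of three nitrogens, N3, N5 and N2, each carrying a methyl group, with N3 double-bonded to N5, a formal plus charge on N5 and a formal minus charge on N2. The other is the alkene, with C1 double-bonded to the methylene end C9. On the right-hand side of each stands one molecule, a saturated five-membered ring of N2, N5, N3, C9 and C1. In both members N3-C9 forms and N2-C1 forms. N3-N5 drops to a single bond, C9-C1 drops to a single bond, and the formal charges are gone. The changed group stands on C1, an atom whose bonds change, on both sides of each reaction. In the methylseleno member selenium is bonded directly to C1, and its methyl group stands on selenium. In the cyanomethyl member a methylene carbon is bonded directly to C1, and the cyano group stands on that methylene carbon.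

A difference of 1.0 kcal/mol or less is too close to call; above that, the lower reaction energy is the more negative or less positive one; the reaction energies compared are electronic ones, for the gas phase; either member's reaction energy is a difference between the separate, relaxed molecules of the two sides: right-hand side less left-hand side; the structures of reactants and products were optimised once, at B3LYP-D3(BJ)/def2-SVP, and both levels use them.

For the reaction energy at B3LYP-D3(BJ)/def2-SVP the calculation returns -32.1 kcal/mol for the methylseleno member and -34.4 kcal/mol for the cyanomethyl member: the cyanomethyl member is lower in reaction energy by 2.3 kcal/mol.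

The reaction energies at B3LYP-D3(BJ)/def2-TZVP are -24.1 kcal/mol (the methylseleno member) and -26.1 kcal/mol (the cyanomethyl member); the two differ by 2.0 kcal/mol, with the cyanomethyl member the lower.

The difference, the cyanomethyl member's reaction energy less the methylseleno member's, is what a formal exchange would cost or give: the cyanomethyl member's reaction forwards together with the methylseleno member's backwards.

Putting B3LYP-D3(BJ)/def2-TZVP in place of B3LYP-D3(BJ)/def2-SVP shifts the methylseleno member's reaction energy by +8.0 kcal/mol and the cyanomethyl member's by +8.3 kcal/mol; the difference reads -2.3 kcal/mol at B3LYP-D3(BJ)/def2-SVP and -2.0 kcal/mol at B3LYP-D3(BJ)/def2-TZVP and so changes by 0.3 kcal/mol.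

For 289 pairs from 214 reactions of the class, a pair's difference changes by a median of 0.6 kcal/mol, against 10.1 kcal/mol for a reaction energy alone, both as sizes; in eight pairs out of ten the change is 1.4 kcal/mol or less; of 224 pairs with a lower member at B3LYP-D3(BJ)/def2-SVP, that member is still the lower at B3LYP-D3(BJ)/def2-TZVP in 201, the other one in 1, and the call is too close in 22; this pair is part of that count.

Given a further pair from this class, the difference at B3LYP-D3(BJ)/def2-SVP serves as the estimate at B3LYP-D3(BJ)/def2-TZVP, to within 1.4 kcal/mol eight times out of ten; the lower member stays the lower in 201 of 224 pairs that can be ranked; one reaction energy alone shifts by 10.1 kcal/mol in the median, at least double the 0.6 kcal/mol of a difference; the 1.4 kcal/mol reflects how the differences scatter, not how accurate either level is.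

Held against that rule, this pair's difference changes by 0.3 kcal/mol, within the rule's 1.4 kcal/mol; and the cyanomethyl member keeps the lower reaction energy from B3LYP-D3(BJ)/def2-SVP to B3LYP-D3(BJ)/def2-TZVP.

How often such an estimate holds was counted on some computed cases of the class; for further cases it may hold less often.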